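Let us begin with what the forecaster has on the board and what it lacks. It sees the two drawn molecules, the list of bonds that change, and the method to be used; it sees none of the computed values. We draw the same thing: partner A is `C[NH:8]NN`, which bears H8 and N8, and partner B is `[H]/N=[CH:3]\[CH:6]=C`, which bears C3 and C6. On the drawing, N8 carries a methyl group, a chain of two further nitrogens, and H8. C3 is the imine carbon, and C6 is the vinyl carbon joined to it. Two bonds form, H8-C6 and N8-C3. Two bonds break, N8-H8 and C3-C6. The products are `[H]/N=C\N(C)NN` and `C=C`. The four reacting atoms close a ring of four atoms at the transition state.

Now the forecast. The forecaster reasoned that four atoms forced into one small array would make a thermally unfavourable exchange. It reasoned that the carbon-carbon link between two trigonal carbons would be strong and would resist stretching. The forecaster thought that N8 could push as a nucleophile on the imine carbon, and that this push would offset only a part of the cost. From there it expected a very high barrier. For the geometry, the forecaster pictured the carbon-carbon bond as clearly elongated at the saddle point. The bond from nitrogen to hydrogen was expected to be stretched but not yet cleaved, with the hydrogen guessed to sit roughly midway between its two neighbours. The forecaster judged that making and breaking would be comparably advanced and that the reaction would be roughly thermoneutral, so it expected a central transition state.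

We turn to the calculation and start with geometry. At the outset the optimised structure has a C3-C6 distance of 1.47 Å at the reactant end of the path, and the saddle point shows a C3-C6 distance of 2.06 Å at the transition state. On this carbon-carbon distance, the forecast of 2.10 Å for C3-C6 was 0.04 Å too long, which counts as a hit. The hydrogen comes next. Its bond to nitrogen begins with an N8-H8 distance of 1.02 Å at the reactant end of the path, and at the top of the path we find an N8-H8 distance of 1.16 Å at the transition state. The forecast of 1.35 Å for N8-H8 was 0.19 Å too long. For the two new contacts the same structure has an H8-C6 distance of 1.59 Å and an N8-C3 distance of 1.62 Å.

Now we need an energy, and a convention for it: energies are given in electronic energy at ωB97M-V/def2-TZVP//B3LYP-D3(BJ)/def2-SVP in the gas phase, unless something else is named, and a barrier is counted from the complex of the two partners. The climb to the four-atom ring comes out as an 82.2 kcal/mol barrier in electronic energy above the complex of the two partners at ωB97M-V/def2-TZVP//B3LYP-D3(BJ)/def2-SVP in the gas phase. Set against that value, the blind forecast of 65.0 kcal/mol for the barrier in electronic energy above the complex of the two partners at ωB97M-V/def2-TZVP//B3LYP-D3(BJ)/def2-SVP in the gas phase was 17.2 kcal/mol too low. Across the whole step we get a -2.1 kcal/mol reaction energy in electronic energy between the minima at the two ends of the path at ωB97M-V/def2-TZVP//B3LYP-D3(BJ)/def2-SVP in the gas phase.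

What remains is how far each bond has come at the top. A word on terms: by bond order is meant the Wiberg bond order in the IAO basis, by charge the IAO charge, at B3LYP-D3(BJ)/def2-SVP. For the heavy atoms, N8-C3 stands at 65% of its change in bond order at the transition state, and C3-C6 stands at 62% of its change in bond order. For the hydrogen, N8-H8 stands at 38% of its change in bond order, and H8-C6 stands at 27% of its change in bond order. Over the whole set, the four forming and breaking bonds have made 48% of their change in bond order on average. As to where the saddle point lies along the path, the blind forecast that the transition state would be central holds: the transition state is central.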